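`C[C@]1(CO)[O:7][CH2:3]1`

The bonds that change in this case lie in a ring of three atoms: the carbon C3 and the two hydrogens it carries, H3a and H3b. This small ring is a feature of the transition state alone. It shares the atom C3 with the three-membered ring of the reactant `C[C@@]1(CO)[CH2:3][O:7]1`, in which C3 is bonded to the oxygen O7 and to a quaternary carbon that bears a methyl group and a hydroxymethyl group. Written with labels, the step is `C[C@]1(CO)[O:7][CH2:3]1>>C[C@]1(CO)[O+:7]=[C-:3]1.[H][H]`.

Reading the two sides against each other gives the list of events. C3-H3a breaks. C3-H3b breaks. H3a-H3b forms, and the two hydrogens leave as the separate molecule `[H][H]`. What remains is `C[C@@]1(CO)[C-:3]=[O+:7]1`, a ring of the same three heavy atoms in which C3 carries no hydrogen at all. In the drawing C3 has a negative formal charge, O7 has a positive one, and C3-O7 rises to a double bond. The methyl and hydroxymethyl groups are drawn alike on both sides of the arrow.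

Several things are left open by the drawings. How high is the barrier for expelling both hydrogens from a single carbon? Where on the path does the transition state lie? How do the atoms stand near each end of the stretch in which the bonds change? Does the change run in a single sweep or in separate phases?

Two conventions are needed for what comes next. Throughout this discussion, by bond order is meant the Wiberg bond order in the IAO basis. As for the energies, barriers are counted from the minimum at the reactant end of the path; unless something else is named they are given in electronic energy, in the gas phase, at B3LYP-D3(BJ)/def2-SVP.

The place to begin is near the reactant end, with attention on the two carbon-hydrogen distances at C3 and on the gap between the hydrogens. The calculation finds that at 7% of the stretch of the path in which the bonds change the electronic energy at B3LYP-D3(BJ)/def2-SVP in the gas phase is 78.5 kcal/mol above the minimum at the reactant end of the path, with H3a-H3b at 1.33 Å (bond order 0.04), C3-H3a at 1.47 Å (0.83), C3-H3b at 1.10 Å (0.87).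

The next matter is the location of the saddle point. According to the calculation, the transition state lies at 30% of the stretch of the path in which the bonds change. In terms of bond progress, judged by how far the bond changes have come, the transition state is early. For one pair of the changing bonds a direct statement is available: at the transition state, C3-H3b and H3a-H3b are about equally far along. On the course of the whole change, the calculation shows that along the path the bonds change in one stage.

The height of the saddle point can now be given. The path's own calculation gives a barrier of 94.0 kcal/mol in electronic energy above the minimum at the reactant end of the path at B3LYP-D3(BJ)/def2-SVP in the gas phase. A single-point energy on the same geometries gives a barrier of 96.9 kcal/mol in electronic energy above the minimum at the reactant end of the path at ωB97M-V/def2-TZVP//B3LYP-D3(BJ)/def2-SVP in the gas phase.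

What remains is the product end of the stretch. The quantities to examine there are the separation of each hydrogen from C3, the length of the bond between the two hydrogens, and the energy that the system still holds relative to its starting minimum. The calculation finds that at 99% of the stretch of the path in which the bonds change the electronic energy at B3LYP-D3(BJ)/def2-SVP in the gas phase is 77.2 kcal/mol above the minimum at the reactant end of the path, with H3a-H3b at 0.77 Å (bond order 0.93), C3-H3a at 2.70 Å (0.05), C3-H3b at 2.06 Å (0.06).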